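Student: When I read a barrier for this ring opening, how high is it, and by how much does the number move with the level of theory?

Tutor: Let us begin with the bonds. In `C[CH:4]1[N:6]=[CH:1][NH:3][O:7]1` the bond C4-O7 breaks, and it is the only bond that is cut; none is newly made. C4 carries the methyl group and is joined to both N6 and O7, while O7 is also joined to N3. The drawn reactant is a ring of five atoms, and cutting one ring bond leaves an open chain, `C[CH:4]=[N+:6]=[CH:1][NH:3][O-:7]`. As drawn, C4-N6 rises to a double bond, N6 then carries a formal positive charge and O7 a formal negative one. At the saddle point the reacting atoms form a ring of five atoms.

The saddle point and the minima on both sides of it were optimised at B3LYP-D3(BJ)/def2-SVP in the gas phase. Every other level is a single point on those same structures. That leaves open questions. How high is the climb at the level of the geometries? What do the other two levels make of it? And where does the open chain lie relative to the ring?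

Before any energy, a word on the convention: barriers are counted from the minimum at the reactant end of the path; unless something else is named they are given in electronic energy, in the gas phase, at B3LYP-D3(BJ)/def2-SVP.

Now the barriers, one level after another: with the saddle point and the minima on both sides kept as optimised at B3LYP-D3(BJ)/def2-SVP, the barrier in electronic energy above the minimum at the reactant end of the path in the gas phase comes to 22.6 kcal/mol at B3LYP-D3(BJ)/def2-SVP, 22.7 kcal/mol at B3LYP/def2-SVP and 29.9 kcal/mol at M06-2X/def2-TZVP.

The reaction energies come next, in the same order of levels. For the opening, the geometries' own level yields a reaction energy of 9.1 kcal/mol in electronic energy between the minima at the two ends of the path at B3LYP-D3(BJ)/def2-SVP in the gas phase. The second level in the row returns a reaction energy of 8.7 kcal/mol in electronic energy between the minima at the two ends of the path at B3LYP/def2-SVP//B3LYP-D3(BJ)/def2-SVP in the gas phase. The third one arrives at a reaction energy of 16.7 kcal/mol in electronic energy between the minima at the two ends of the path at M06-2X/def2-TZVP//B3LYP-D3(BJ)/def2-SVP in the gas phase.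

Your second question asked about the shifts of the barrier against the geometries' own level. For the second level, in electronic energy in the gas phase, the change from B3LYP-D3(BJ)/def2-SVP to B3LYP/def2-SVP//B3LYP-D3(BJ)/def2-SVP moves the barrier, counted from the minimum at the reactant end of the path, by 0.2 kcal/mol, which counts as about the same. For the third, in electronic energy in the gas phase, the change from B3LYP-D3(BJ)/def2-SVP to M06-2X/def2-TZVP//B3LYP-D3(BJ)/def2-SVP raises the barrier, counted from the minimum at the reactant end of the path, by 7.3 kcal/mol.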